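`COC(=O)[C:6](=[CH2:8])[CH2:1][S:9][C:4]#[N:3]`

The methyl ester group sits on C6, the middle carbon of a three-carbon allyl unit, with its carbonyl carbon bonded directly to C6, and it is the one group on that unit apart from the thiocyanate. C1 is a methylene carbon singly bonded to C6, and it bears S9, the sulfur of the thiocyanate group, in which S9 is singly bonded to C4 and C4 is triply bonded to N3. C8 is the methylene end of the alkene, doubly bonded to C6 and carrying two hydrogens and nothing else. The step as drawn is `COC(=O)[C:6](=[CH2:8])[CH2:1][S:9][C:4]#[N:3]>>COC(=O)[C:6]([CH2:8][N:3]=[C:4]=[S:9])=[CH2:1]`. The step drawn here, read from left to right, is a [3,3]-sigmatropic rearrangement of an allylic cyanate or thiocyanate to an isocyanate or isothiocyanate.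

Read atom by atom, the two sides show the thiocyanate group leaving C1 and becoming attached to C8 through its other end. N3-C8 forms, a new bond between the cyano nitrogen and the methylene end of the alkene. S9-C1 breaks, and the sulfur is lost from the allylic carbon. Four further bonds change their drawn order. Within the sulfur, carbon and nitrogen chain, C4-S9 rises to a double bond and N3-C4 drops to a double bond, which leaves N3, C4 and S9 as an isothiocyanate group attached through nitrogen. Within the carbon chain, C1-C6 rises to a double bond and C6-C8 drops to a single bond, so the alkene has moved by one position. In the product, C1 is the methylene end of the alkene and C8 is a saturated methylene carbon bearing N3. C6 carries the ester group on both sides of the reaction. No bond of the ester group changes, and the methyl group on its oxygen stays as drawn. The reacting atoms are C1, C6, C8, N3, C4 and S9. In the calculation they form a ring of six atoms at the saddle point, and going round that ring the sequence reads C1, C6, C8, N3, C4, S9 and back to C1, with the forming N3-C8 and the breaking S9-C1 as two of its sides.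

How far a bond has come means the share that it has made of its change in Wiberg bond order between the path's two ends; energies are electronic, at B3LYP-D3(BJ)/def2-SVP, in the gas phase, counted from the minimum at the reactant end of the path. The step has a barrier of 19.0 kcal/mol and a reaction energy of -11.4 kcal/mol. The saddle point in numbers: N3-C8 2.09 Å (bond order 0.34) and S9-C1 2.52 Å (bond order 0.38). There the two forming and breaking bonds have come 47% of their way on the mean; in its class, 162 steps computed alike, the median is 38% and eight of ten lie between 34% and 41%: this step lies over the upper end of that span. These steps split at their median reaction energy, -29.8 kcal/mol: the more downhill half has its saddle points at a median of 36%, the other half at 40%: in this class the bonds have come less far at the saddle points of the more downhill steps; this step is of the less downhill half. Its class beside two others computed alike, in the order of their median reaction energies; each gives that median and the median of how far the bonds have come at the saddle points: a 1,3-dipolar cycloaddition of a nitrile ylide to an alkene, 166 steps: -61.9 kcal/mol, 23%; this step's class, 162 steps: -29.8 kcal/mol, 38%; an electrocyclic ring opening of a cyclobutenone to a vinylketene, 632 steps: -1.5 kcal/mol, 59%. In this step's class the bonds have come within 4 points of the class's median in eight of ten or more of the steps: so much to allow for on a next step of the class; less far the more downhill that next step is. On the same geometries the more reliable ωB97M-V/def2-TZVP gives this step a barrier of 26.9 kcal/mol. For steps of this kind ωB97M-V/def2-TZVP puts the reaction energy about 6 kcal/mol higher than B3LYP-D3(BJ)/def2-SVP does, which would make it about -5 kcal/mol for this step. At ωB97M-V/def2-TZVP the median reaction energy for this step's class would be about -24 kcal/mol in place of -29.8 kcal/mol. At ωB97M-V/def2-TZVP the median reaction energy for the 1,3-dipolar cycloaddition of a nitrile ylide to an alkene would be about -70 kcal/mol in place of -61.9 kcal/mol.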